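Question: for the step `CC(C[CH:4](C)C)[C:7](=O)[OH:1]>>CC1C[C:4](C)(C)[C:7]1=O.[OH2:1]`, which bonds change between which atoms, and what does the calculation give for its barrier? What changes in this step is this: a carbon-carbon bond forms, a hydrogen-oxygen bond forms, a carbon-hydrogen bond breaks and a carbon-oxygen bond breaks; the class of this step holds steps that start from one molecule, taken from two public data sets and computed anew, that share one pattern of such changes with it. The sorting looks at the changing bonds and at which of them share an atom, at nothing beyond in the molecule; the members hold up to 10 non-hydrogen atoms. In the branched carboxylic acid `C[CH:4](C)CC(C)[C:7](=O)[OH:1]`, C4 is a tertiary carbon: it bears two methyl groups, the hydrogen H4 and a methylene group. C7 is the carboxyl carbon: it bears a doubly bound oxygen, the hydroxyl oxygen O1 and a methine carbon that carries a methyl group. That methine carbon and the methylene group link C7 to C4, and the two carbons stand three bonds apart along the chain. One molecule gives two. C4-H4 breaks and C7-O1 breaks; O1-H4 forms and C4-C7 forms, all in the same step. A ring of four atoms at the saddle point holds C4, H4, O1 and C7. In `CC1C[C:4](C)(C)[C:7]1=O`, the new C4-C7 bond closes a ring of four carbons, a cyclobutanone: C4 now bears its two methyl groups, the ring methylene group and C7, and C7 is the ketone carbon, bound to its oxygen and to its two ring neighbours. The second product, `[OH2:1]`, is water, which holds O1 with its original hydrogen and the former H4. B3LYP-D3(BJ)/def2-SVP for energies, geometries and harmonic frequencies alike, an ideal gas at 298.15 K and 1 atm; in this class one molecule passes through the saddle point, and barriers count from the minimum at the reactant end of the path. A free energy of activation holds more than the electronic barrier: the changes in zero-point energy and thermal enthalpy, and the entropy change times minus the temperature. A correction of -4.9 kcal/mol leads from this step's barrier of 87.4 kcal/mol in electronic energy to 82.5 kcal/mol in free energy. -4.8 kcal/mol is the median correction over 34 of the class's steps, and -6.7 kcal/mol to -3.3 kcal/mol holds four in five of them; the step told here lies inside that range. To estimate a further step of this class, take 4.8 kcal/mol off its electronic barrier and expect to be within 1.9 kcal/mol, as for at least four in five counted steps. Tried on this step: 87.4 kcal/mol with 4.8 kcal/mol taken off comes to 82.6 kcal/mol; the calculation gives 82.5 kcal/mol: 0.1 kcal/mol off, inside the margin.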